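In `[CH3:5][CH3:2].[H]/N=C(/C)[C:8](C)=[CH2:9]>>[CH2:5]=[CH2:2].[H]/N=C(/C)[CH:8](C)[CH3:9]`, C8 carries a methyl group and the carbon of an imine group, while C2, C5 and C9 each carry hydrogens alone beside their carbon partners. What is called its class here: steps of two public data sets, computed anew, whose bonds form, break and change in order between the same elements and in the same pattern as this one's.

What are the two starting molecules? The first is ethane: two methyl groups joined through C2 and C5, with H2 on C2 and H5 on C5. The second is an open-chain imine with a carbon-carbon double bond between C8 and C9. C9 is a terminal methylene end. One single bond separates C8 from the imine carbon, which carries a methyl group of its own and is double-bonded to a nitrogen bearing one hydrogen. Every molecule in the step is neutral as drawn, with no formal charge on any atom.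

Which bonds change? Two bonds break, C2-H2 and C5-H5. Two bonds form, C8-H2 and C9-H5. C2-C5 rises to a double bond, and C8-C9 drops to a single bond. Ethane thus hands two hydrogens to the carbon-carbon double bond of the imine, H2 going to C8 and H5 going to C9, in the same step. Neither the methyl group on C8 nor the imine group has a bond that changes.

What ring do the reacting atoms make? At the saddle point they form a ring of six atoms: C2, H2, C8, C9, H5 and C5.

What is new on the product side? Ethene, `[CH2:5]=[CH2:2]`, now stands free with its new double bond, and in `[H]/N=C(/C)[CH:8](C)[CH3:9]` C8 bears the former H2 while C9 has become a methyl group carrying the former H5.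

Geometries from B3LYP-D3(BJ)/def2-SVP; on them electronic energies in the gas phase, barriers from the separated molecules.

At M06-2X/def2-TZVP this step's barrier is 52.4 kcal/mol, at ωB97M-V/def2-TZVP 53.2 kcal/mol: a move by +0.8 kcal/mol.

In its class, 71 steps computed alike, the same change comes to +0.4 kcal/mol in the median and to between -0.2 kcal/mol and +1.1 kcal/mol in eight of ten: this step lies inside that span.

The class's median move, +0.4 kcal/mol, is small: what counts on a next step of this class computed alike is the allowance: the barrier at M06-2X/def2-TZVP with the median added came within 0.7 kcal/mol of the barrier at ωB97M-V/def2-TZVP in eight of ten or more of these steps.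

On this step itself 52.4 kcal/mol with the median added gives 52.8 kcal/mol, 0.4 kcal/mol from the 53.2 kcal/mol at ωB97M-V/def2-TZVP: within that allowance; without the median added the miss is 0.8 kcal/mol; this step is one of the 71 steps counted.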